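`O=[C:9]1[CH2:7][C@@:6](C2CCCC2)(C(F)(F)F)[O:1]1`

The bonds at stake are C7-C6, O1-C9, C7-C9 and C6-O1, and all four stand in the reaction `O=[C:9]1[CH2:7][C@@:6](C2CCCC2)(C(F)(F)F)[O:1]1>>O=[C:9]=[CH2:7].FC(F)(F)[C:6](C1CCCC1)=[O:1]`. The step drawn here, read from left to right, is a [2+2] cycloreversion of a beta-lactone to a ketene and a carbonyl compound.

One molecule goes in and two come out. The reactant is built on a four-membered ring of one oxygen and three carbons. Going round that ring from the oxygen, the atoms are O1, C9, C7 and C6, and C6 closes back onto O1. C9 is the carbonyl carbon of the lactone: it carries an oxygen outside the ring, unlabelled in the drawing, by a double bond, and it has a single bond to the ring oxygen O1. C7 is a methylene carbon with two hydrogens and no other substituent. C6 is the stereocentre of the molecule and carries no hydrogen: besides C7 and O1 it bears a trifluoromethyl group and a cyclopentyl group, a five-membered carbon ring attached through one of its carbons. Neither group has a bond on the list of changes.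

Two bonds break, C7-C6 and O1-C9, and they lie across the ring from each other. The ring is gone, and its four atoms end up as two pairs. C7-C9 rises to a double bond, so C9 now bears two double bonds, one to C7 and one to its oxygen, in the ketene `C=C=O`. C6-O1 rises to a double bond, so O1 is now a carbonyl oxygen, and C6, no longer a stereocentre, bears the trifluoromethyl and cyclopentyl groups in the ketone `O=C(C1CCCC1)C(F)(F)F`.

Counted from the reactant at its lowest located minimum: electronic energies, gas phase, geometries from B3LYP-D3(BJ)/def2-SVP throughout. -3.3 kcal/mol: by so much this step's barrier moves from B3LYP-D3(BJ)/def2-SVP, 54.3 kcal/mol, to B3LYP-D3(BJ)/def2-TZVP, 51.0 kcal/mol. That move has a median of -2.7 kcal/mol in its class (161 steps computed alike) and runs from -3.6 kcal/mol to -2.3 kcal/mol in eight of ten: this step lies inside that span. What to allow for on a next step of this class computed alike: 0.9 kcal/mol around the barrier at B3LYP-D3(BJ)/def2-SVP with the class's median added, as in eight of ten or more of these steps. This step's own sum, 51.6 kcal/mol, misses its barrier at B3LYP-D3(BJ)/def2-TZVP by 0.6 kcal/mol: within the allowance.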